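What happens to the bonds in this step, and how hard is the climb: `N#C[C:6]1=[C:8](C#N)[C@@:10]2(c3ccccc3Cl)[CH:1]=[CH:5][C@@H:9]1[CH2:11][CH2:2]2>>N#C[c:6]1[c:8](C#N)[c:10](-c2ccccc2Cl)[cH:1][cH:5][cH:9]1.[CH2:11]=[CH2:2]`?

The forecaster's first thought on seeing these structures was that the bicyclic reactant would throw out ethylene and that the rest would become a benzene ring. The step drawn here, read from left to right, is a retro-Diels-Alder loss of an alkene from a bicyclooctadiene to an arene. Look at the left side of your drawing. The bridge C11-C2 joins the bridgeheads C9 and C10. C10 carries the chlorophenyl group, C9 carries a hydrogen, and C6 and C8 each carry a cyano group. The double bonds C8-C6 and C5-C1 both lie in the ring that becomes the arene. Once C10-C2 and C9-C11 break, the bridge leaves as `C=C` and the ring remains as the arene `N#Cc1cccc(-c2ccccc2Cl)c1C#N`.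

Now follow the forecast a little further. The forecaster reasoned that both bonds would stretch in the same transition state, though perhaps to different extents. It expected a very large driving force from the new ring and the small molecule set free. The forecaster concluded that such a driving force would place the transition state early, with the bridge bonds stretched and the new ring only partly developed. The forecaster thought that the two cyano groups would help spread out the charge and radical character building up as the bonds broke. It expected the aryl-bearing bridgehead to help as well, and that the barrier should therefore lie below that of the parent compound. The forecaster judged C10-C2 to be the weaker bond, since it saw a quaternary carbon at C10 and an aryl group that could support the new unsaturation there. It therefore expected C10-C2 to have gone further toward breaking at the transition state than C9-C11.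

Let us turn to the calculation. What follows is free energy (harmonic, 1 atm) at ωB97M-V/def2-TZVP on geometries from B3LYP-D3(BJ)/def2-SVP in the gas phase wherever nothing else is named, with each barrier counted from the reactant at its lowest located minimum. Between the two ends of the step lies a -13.7 kcal/mol reaction energy in free energy (harmonic, 1 atm) between the separate, relaxed molecules of the two sides at ωB97M-V/def2-TZVP//B3LYP-D3(BJ)/def2-SVP in the gas phase. Your question about the climb is answered by a barrier in free energy (harmonic, 1 atm) above the reactant at its lowest located minimum at ωB97M-V/def2-TZVP//B3LYP-D3(BJ)/def2-SVP in the gas phase that comes to 32.7 kcal/mol. The blind forecast of 30.0 kcal/mol for the barrier in free energy (harmonic, 1 atm) above the reactant at its lowest located minimum at ωB97M-V/def2-TZVP//B3LYP-D3(BJ)/def2-SVP in the gas phase was 2.7 kcal/mol too low.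

Next, the geometry of the saddle point, one bond at a time. The path begins with C10-C2 measuring 1.58 Å at the reactant end of the path and arrives at C10-C2 measuring 2.18 Å at the transition state. The forecast of 2.35 Å for C10-C2 was 0.17 Å too long. The other bridge bond opens with C9-C11 measuring 1.57 Å at the reactant end of the path and comes to C9-C11 measuring 2.05 Å at the transition state. The forecast of 2.15 Å for C9-C11 was 0.10 Å too long, which counts as a hit. Side by side, C9-C11 at the transition state, 2.05 Å, is shorter than C10-C2, 2.18 Å. The saddle point carries a single imaginary frequency of 539i cm-1, and of the stretching of the two breaking bonds in the imaginary mode, C9-C11 makes up 62%.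

How far have the bonds come at that point? The bond orders are of Wiberg's kind, in the IAO basis and the charges are IAO charges, at B3LYP-D3(BJ)/def2-SVP. Along the path the bonds change in one stage. The two breaking bonds show a C10-C2 bond order of 0.44 at the transition state and a C9-C11 bond order of 0.49. The bridge has a C11-C2 bond order of 1.42, and the drawn double bonds of the ring have a C8-C6 bond order of 1.47 and a C5-C1 bond order of 1.67. C10-C2 stands at 53% of its change in bond order, and C9-C11 stands at 49% of its change in bond order. On average the two breaking bonds stand at 51% of their change in bond order. The structure also has a synchronicity of 0.95 at the transition state. The blind forecast that the transition state would be early does not hold: this is a central transition state.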